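Picture the forecaster looking at the two drawn molecules for the very first time. To the forecaster this was a four-centre swap, and it pictured the reacting atoms closing into one small ring. What are the molecules? One is `[H]/N=[CH:5]/C`, the other is `C=[CH:9][N:2](N)N`, and the products drawn are `[H]/N=[C:5](/C)[N:2](N)N` and `C=[CH2:9]`. Keep the names straight from here on: partner A is `[H]/N=[CH:5]/C`, which bears C5 and H5, and partner B is `C=[CH:9][N:2](N)N`, which bears N2 and C9. Read the changes off the drawings with me. C5-H5 breaks and N2-C9 breaks. H5-C9 forms and C5-N2 forms. So a hydrogen crosses from one carbon to another while a nitrogen crosses the opposite way, and the reacting atoms form a ring of four at the transition state.

How did the reasoning go on from there? The forecaster reasoned that a hydrogen shift and a heavy-atom shift would have to be coordinated inside that small ring. It thought that the bond from the imine carbon to its hydrogen would be strong, and that the vinyl carbon would be a poor place to receive a hydrogen. The forecaster argued that the two amino groups on N2 should make it a willing leaving group and a good donor toward C5. It expected the loss of ethylene to give some pull toward the products. The forecaster concluded that the barrier should nevertheless be costly. On geometry, the forecaster assumed that the hydrogen would sit roughly midway between its two carbons, so that the new bond to C9 should still be stretched. It reasoned that the bond from nitrogen to C9 should be elongated yet still partly intact. The forecaster judged that such a saddle point should be called central.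

Now turn to the optimised saddle point, and begin with the hydrogen. There you find H5-C9 at 1.27 Å at the transition state, against H5-C9 at 1.09 Å at the product end of the path. The blind forecast of 1.50 Å for H5-C9 at the transition state came out 0.23 Å too long. And the bond that the hydrogen leaves? It stands as C5-H5 at 1.61 Å. Next comes the nitrogen side of the ring. The departing bond appears as N2-C9 at 1.54 Å, where the path began with N2-C9 at 1.38 Å at the reactant end of the path. For this heavy-atom bond, the blind forecast of 1.90 Å for N2-C9 at the transition state came out 0.36 Å too long. The new bond to the nitrogen shows up as C5-N2 at 1.76 Å.

Lengths are one measure, and you want a second one. A word on terms: by bond order is meant the Wiberg bond order in the IAO basis, by charge the IAO charge, at B3LYP-D3(BJ)/def2-SVP. How far has each bond come? For the hydrogen's two bonds, C5-H5 has covered 73% of the way to its product bond order at the transition state, and H5-C9 has covered 63% of the way to its product bond order. For the nitrogen's two bonds, C5-N2 has covered 50% of the way to its product bond order, and N2-C9 has covered 26% of the way to its product bond order. Over the whole ring, on average the four forming and breaking bonds stand at 53% of their change in bond order. On the place of the saddle point along the way, the blind forecast that the transition state would be central holds: this is a central transition state.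

Which motion carries the system over the top? The saddle point has a single imaginary frequency of 882i cm-1, and of the stretching of the four forming and breaking bonds in the imaginary mode, C5-H5 makes up 67%.

Only now do we ask what all this costs. The convention is this: barriers are counted from the separated molecules; unless something else is named they are given in electronic energy, in the gas phase, at ωB97M-V/def2-TZVP//B3LYP-D3(BJ)/def2-SVP. Where does the cost sit? You can split it between the two molecules, and the 50.1 kcal/mol of electronic energy to distort partner A, the 28.9 kcal/mol of electronic energy to distort partner B and the electronic interaction energy of -5.4 kcal/mol between them add up to the barrier of 73.6 kcal/mol in electronic energy above the separated molecules at B3LYP-D3(BJ)/def2-SVP in the gas phase. With the larger basis sets you obtain an 80.2 kcal/mol barrier in electronic energy above the separated molecules at M06-2X/def2-TZVP//B3LYP-D3(BJ)/def2-SVP in the gas phase. The height that counts for our comparison is an 80.9 kcal/mol barrier in electronic energy above the separated molecules at ωB97M-V/def2-TZVP//B3LYP-D3(BJ)/def2-SVP in the gas phase. The blind forecast of 50.0 kcal/mol for the barrier in electronic energy above the separated molecules at ωB97M-V/def2-TZVP//B3LYP-D3(BJ)/def2-SVP in the gas phase came out 30.9 kcal/mol too low.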